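The first thought on seeing `CCO[C:6]1=[C:5](C(=O)OC)[CH2:1][S:3](=O)(=O)[CH2:9]1>>CCO[C:6]([C:5](C(=O)OC)=[CH2:1])=[CH2:9].O=[S:3]=O` goes to the ring. It has five atoms: S3, C1, C5, C6 and C9. The ethoxy group sits on C6, the methyl ester group sits on C5, and C5 and C6 share the one ring double bond. On the right of the arrow stand an open chain with methylene ends at C1 and C9 and a separate small molecule built around S3. Two bonds break, C1-S3 and C9-S3. C1-C5 and C6-C9 each rise to a double bond, and C5-C6 drops to a single bond. As drawn, from left to right, this step is a cheletropic loss of sulfur dioxide from a 3-sulfolene to a diene.

The forecaster reasoned that the cost would lie in stretching the two carbon-sulfur bonds. It expected the developing conjugation of the diene and the separation into two fragments to repay part of that cost. It thought the two substituents should lower the barrier slightly against the unsubstituted ring. The forecaster pictured the departing sulfur dioxide drawing electron density out of the ring carbons. It reasoned that the ethoxy group should help C9 as an oxygen-assisted cationic allylic centre through C6, which is probably mistaken, since C6 is the middle carbon of that allyl unit and an oxygen there cannot stabilise the cation by resonance. It expected C1 to carry partial negative charge and mistakenly took that charge to spread into the ester group through C5, but C5 is the middle carbon of C1's allyl unit, so resonance would carry the charge to C6 instead. The forecaster inferred that this supposed push-pull pattern would make C9-S3 run ahead, stretched appreciably more than C1-S3. It judged that both bonds would be substantially but not completely broken at the saddle point, and that the diene would be only partly developed. The forecaster concluded that the transition state should be central.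

How high is the climb? The level is ωB97M-V/def2-TZVP//B3LYP-D3(BJ)/def2-SVP in the gas phase and the energies are given in free energy (harmonic, 1 atm), unless something else is named; a barrier is counted from the reactant at its lowest located minimum. The calculation arrives at a barrier of 31.7 kcal/mol in free energy (harmonic, 1 atm) above the reactant at its lowest located minimum at ωB97M-V/def2-TZVP//B3LYP-D3(BJ)/def2-SVP in the gas phase. The blind forecast of 33.0 kcal/mol for the barrier in free energy (harmonic, 1 atm) above the reactant at its lowest located minimum at ωB97M-V/def2-TZVP//B3LYP-D3(BJ)/def2-SVP in the gas phase lies 1.3 kcal/mol over the calculated value and counts as a hit. Between the two sides of the equation stands a reaction energy in free energy (harmonic, 1 atm) between the separate, relaxed molecules of the two sides at ωB97M-V/def2-TZVP//B3LYP-D3(BJ)/def2-SVP in the gas phase that comes to -0.1 kcal/mol. The path has a single stage.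

How far does each carbon-sulfur bond stretch on the way up? On the side of the ester group, the optimised structures have C1-S3 at 1.83 Å at the reactant end of the path and C1-S3 at 2.45 Å at the transition state. The forecast of 2.25 Å for C1-S3 is 0.20 Å shorter than the calculated value. On the side of the ethoxy group, the path passes through C9-S3 at 1.83 Å at the reactant end of the path and C9-S3 at 2.09 Å at the transition state. The forecast of 2.55 Å for C9-S3 is 0.46 Å longer than the calculated value. The guess that C9-S3 would run ahead does not hold: C1-S3 is the more stretched bond.

What does the bonding look like at the saddle point? By bond order is meant the Wiberg bond order in the IAO basis, by charge the IAO charge, at B3LYP-D3(BJ)/def2-SVP. The two breaking bonds show a bond order of 0.29 for C1-S3 at the transition state and a bond order of 0.49 for C9-S3. Along the carbon chain the calculation has a bond order of 1.42 for C1-C5, a bond order of 1.22 for C6-C9 and a bond order of 1.32 for C5-C6. The sulfur atom appears as S3 with a charge of 1.93 e at the reactant end of the path and as S3 with a charge of 1.52 e at the transition state. C1-S3 stands at 63% of its change in bond order, and C9-S3 stands at 38% of its change in bond order. On average the two breaking bonds stand at 50% of their change in bond order. The blind forecast that the transition state would be central holds: the saddle point is central.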